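`c1ccc([N-:2][N+:9]#[CH:6])cc1.C[C:1](C)=[S:7]`

Five atoms make up the ring where the bonds change: C1, N2, N9, C6 and S7. The step as drawn: `c1ccc([N-:2][N+:9]#[CH:6])cc1.C[C:1](C)=[S:7]>>C[C:1]1(C)[N:2](c2ccccc2)[N:9]=[CH:6][S:7]1`. The step drawn here, read from left to right, is a 1,3-dipolar cycloaddition of a nitrile imine to a thiocarbonyl group. Partner A is `[CH:6]#[N+:9][N-:2]c1ccccc1`, which bears N2, C6 and N9, and partner B is `C[C:1](C)=[S:7]`, which bears C1 and S7.

Reading the drawing, two bonds form, C6-S7 and N2-C1. S7-C1 drops to a single bond. C6-N9 is drawn triple on the left and double on the right, and N9-N2 is drawn single on both sides. On the left, N2 bears the formal minus charge and N9 the formal plus; the ring on the right carries neither. Now the groups: N2 carries the phenyl ring, C1 carries two methyl groups, and C6 carries one hydrogen.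

Note to self, take the questions one at a time. How long are the new bonds at the saddle point? The optimised structure has lengths of 2.58 Å for C6-S7 and 2.72 Å for N2-C1 at the transition state. For comparison, the product end has a C6-S7 distance of 1.77 Å at the product end of the path and an N2-C1 distance of 1.49 Å.

How far has each new bond come? Charges are IAO charges and bond orders are Wiberg bond orders in the IAO basis, at B3LYP-D3(BJ)/def2-SVP. In those terms the saddle point carries a bond order of 0.20 for C6-S7 at the transition state and a bond order of 0.12 for N2-C1. The bonds already present in the partners stand at a bond order of 2.19 for C6-N9, a bond order of 1.68 for S7-C1 and a bond order of 1.43 for N9-N2. C6-S7 stands at 19% of its change in bond order, and N2-C1 stands at 12% of its change in bond order. On average the two forming bonds stand at 16% of their change in bond order, and the saddle point is early.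

Which partner hands over charge on the way there? Partner A has given up 0.06 e of charge at the transition state, and partner B has taken up 0.06 e of charge at the transition state.

Then the energies. Barriers are counted from the complex of the two partners; unless something else is named they are given in free energy (low modes after Grimme, 1 M), in the gas phase, at ωB97M-V/def2-TZVP//B3LYP-D3(BJ)/def2-SVP. What does it cost to bend each partner into shape? The electronic distortion energy of partner A at B3LYP-D3(BJ)/def2-SVP in the gas phase, 4.7 kcal/mol, is larger than that of partner B, 1.3 kcal/mol. Set against that cost is an electronic interaction energy of -11.9 kcal/mol between the two distorted partners at the transition state at B3LYP-D3(BJ)/def2-SVP in the gas phase.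

How high is the climb? The calculation gives a barrier in free energy (low modes after Grimme, 1 M) above the complex of the two partners at ωB97M-V/def2-TZVP//B3LYP-D3(BJ)/def2-SVP in the gas phase that comes to 5.5 kcal/mol. And where does the step end? The path closes with a reaction energy in free energy (low modes after Grimme, 1 M) between the minima at the two ends of the path at ωB97M-V/def2-TZVP//B3LYP-D3(BJ)/def2-SVP in the gas phase that comes to -48.9 kcal/mol.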